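Notes to self. Bonds to make and break in `N#Cc1cccc([C:6]#[N+:4][O-:2])c1.CC/[CH:9]=[CH:3]/C=O>>CC[C@H:9]1[O:2][N:4]=[C:6](c2cccc(C#N)c2)[C@@H:3]1C=O`: C6-C3 forms and O2-C9 forms, and those are the two new bonds as drawn. No bond breaks as drawn. C3-C9 drops to a single bond, and C6-N4 is drawn triple on the left and double on the right. N4-O2 is drawn single on both sides.

Now the partners, atom by atom. The left one is an aryl nitrile oxide: C6 carries the aryl ring and is triple-bonded to N4, N4 bears a formal plus charge, and O2 bears a formal minus charge. The cyano group stands meta to C6 on the aryl ring, and no bond on it changes. The right partner is an enal: C9 carries the ethyl group, C3 carries the formyl group, and the two are joined by the double bond.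

Which end goes where? O2 ends up on C9, the ethyl-bearing carbon, and C6 ends up on C3, the formyl-bearing carbon. Walk round the product: C9, O2, N4, C6, C3 and back to C9, a five-membered ring as drawn. N4 and C6 keep a double bond inside that ring, the formal charges are gone, and the aryl group stays on C6. C3 and C9 are the two stereocentres of the product, each with one hydrogen, and the formyl and ethyl groups stay on them as side chains.

All of this is one step, with one saddle point between the complex of the two partners and the product. At that saddle point the reacting atoms form a ring of five atoms, and the formyl group is s-trans to the reacting double bond beside it. How high is it?

Each number in a solvent rests on single points at the gas-phase geometries, in electronic energy at B3LYP-D3(BJ)/def2-SVP, and is set against the gas phase; the barrier is counted from the complex of the two partners; up to 0.5 kcal/mol counts as about the same. For this saddle point the calculation finds a barrier of 15.3 kcal/mol in the gas phase. In the conductor-like model acetonitrile raises the barrier by 0.4 kcal/mol and toluene raises it by 0.2 kcal/mol: both count as about the same as in the gas phase. In SMD acetonitrile raises the barrier by 0.5 kcal/mol and toluene raises it by 0.7 kcal/mol: the first counts as about the same as in the gas phase. For each solvent the two continuum models, the conductor-like one and SMD, give barriers within 0.5 kcal/mol of each other. The charges are IAO charges. The labelled atoms are C6, N4 and O2 of the nitrile oxide and C3 and C9 of the enal double bond; at them C6-C3 and O2-C9 form, C3-C9 drops to a single bond, and C6-N4 goes from triple as drawn to double. Signs aside, the labelled atoms bear 0.11 e less charge at the transition state than at the reactant end of the path. In every 100 steps computed alike whose labelled atoms bear over 0.10 e less charge, signs aside, at the transition state, acetonitrile in the conductor-like model lowers the barrier in 31, raises it in 33 and leaves it about the same in 36: this step belongs to the 36 with about the same barrier; in SMD acetonitrile leaves this step's barrier about the same.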